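`N#C[C:10]1=[C:3](C#N)[C@H:11]2[CH2:1][CH2:5][C@@H:8]1[CH:2]=[C:6]2C(=O)C(F)(F)F`

Groups, straight off the drawing: C3 and C10 each carry a cyano group, C6 carries a trifluoroacetyl group, and C2 carries a single hydrogen. The reaction as drawn is `N#C[C:10]1=[C:3](C#N)[C@H:11]2[CH2:1][CH2:5][C@@H:8]1[CH:2]=[C:6]2C(=O)C(F)(F)F>>N#C[c:10]1[c:3](C#N)[cH:11][c:6](C(=O)C(F)(F)F)[cH:2][cH:8]1.[CH2:1]=[CH2:5]`. The step drawn here, read from left to right, is a retro-Diels-Alder loss of an alkene from a bicyclooctadiene to an arene.

Note for later on the reactant, `N#C[C:3]1=[C:10](C#N)[C@H:8]2[CH:2]=[C:6](C(=O)C(F)(F)F)[C@@H:11]1[CH2:1][CH2:5]2`: C8 and C11 are the bridgeheads, each with one hydrogen, and three two-carbon bridges run between them. One bridge is C10 and C3, joined by a double bond, with C10 on C8 and C3 on C11. Another is C2 and C6, also joined by a double bond, with C2 on C8 and C6 on C11. The third is saturated: C5 on C8 and C1 on C11, two methylene groups joined by a single bond. Each pair of bridges makes a six-membered ring with the bridgeheads. The ring that stays runs through C8, C10, C3, C11, C6 and C2, and the two methylene carbons lie outside it.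

Two bonds break, C11-C1 and C8-C5, each a single bond from a bridgehead to a methylene carbon. C5-C1 rises to a double bond, and that bridge leaves as ethene, `C=C`, with two hydrogens on each carbon. C11-C3, C11-C6, C10-C8 and C8-C2 start as single bonds and gain double-bond character. C3-C10 and C2-C6 start as double bonds and end as bonds of the same benzene ring. That ring is what is new in `N#C[c:10]1[cH:8][cH:2][c:6](C(=O)C(F)(F)F)[cH:11][c:3]1C#N`: C8 and C11 are now ring carbons bearing one hydrogen each, with the cyano groups on neighbouring C3 and C10 and the trifluoroacetyl group on C6.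

On geometries from B3LYP-D3(BJ)/def2-SVP throughout: electronic energies in the gas phase, with barriers from the reactant at its lowest located minimum. Between B3LYP-D3(BJ)/def2-SVP and B3LYP-D3(BJ)/def2-TZVP this step's barrier moves by -2.6 kcal/mol: from 30.9 kcal/mol to 28.3 kcal/mol. For that change the class's median is -2.5 kcal/mol over 78 steps computed alike; eight of ten lie between -2.8 kcal/mol and -2.1 kcal/mol; this step lies inside that span. Add the class's median to a barrier at B3LYP-D3(BJ)/def2-SVP: in eight of ten or more of these steps the sum lay within 0.4 kcal/mol of the barrier at B3LYP-D3(BJ)/def2-TZVP; on a next step of the class allow for as much. For this step too the sum came within the allowance: 28.4 kcal/mol, 0.1 kcal/mol from its barrier at B3LYP-D3(BJ)/def2-TZVP. B3LYP-D3(BJ)/def2-TZVP puts this step's barrier too low: on the same geometries ωB97M-V/def2-TZVP gives 37.0 kcal/mol.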